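`C/[N+:6]([O-:7])=[CH:2]/c1ccc(Cl)cc1.C[C:1]#[C:9]C(F)F`

Bonds to make: C2-C1 and O7-C9 both form in `C/[N+:6]([O-:7])=[CH:2]/c1ccc(Cl)cc1.C[C:1]#[C:9]C(F)F>>C[N:6]1[O:7][C:9](C(F)F)=[C:1](C)[C@H:2]1c1ccc(Cl)cc1`, and no bond breaks outright as drawn.

As drawn, from left to right, this step is a 1,3-dipolar cycloaddition of a nitrone to an alkyne.

Reading the drawing: N6 carries a formal plus charge and is joined to a methyl group, to O7 with its formal minus charge, and by a double bond to C2. C2 carries the chlorophenyl ring. In the other molecule, C1 and C9 are the two ends of a triple bond; C1 carries a methyl group and C9 the difluoromethyl group. Joining C2 to C1 and O7 to C9 gives a product ring of five atoms: N6, O7, C9, C1 and C2. C2-N6 drops to a single bond. C1-C9 is drawn triple on the left and double on the right. The formal charges on N6 and O7 are gone in the product.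

Open questions for myself. How high is the saddle point above the complex of the two partners? How does that height respond when the level of theory changes on the same geometries? And where does the step end up?

Note to self: the barrier of one saddle point can be quoted as several different numbers, all correct. Each quote needs its conditions stated beside it.

What follows is electronic energy at ωB97M-V/def2-TZVP on geometries from B3LYP-D3(BJ)/def2-SVP in the gas phase, with each barrier counted from the complex of the two partners, wherever nothing else is named.

For this saddle point, the climb comes out as a 22.7 kcal/mol barrier in electronic energy above the complex of the two partners at ωB97M-V/def2-TZVP//B3LYP-D3(BJ)/def2-SVP in the gas phase.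

Now the level of theory, with the geometries held fixed. Side by side, on the geometries optimised at B3LYP-D3(BJ)/def2-SVP, the saddle point's and those of the minima on both sides, the barrier in electronic energy above the complex of the two partners in the gas phase comes to 22.5 kcal/mol at B3LYP-D3(BJ)/def2-SVP, 22.3 kcal/mol at B3LYP/6-31G(d), 23.7 kcal/mol at B3LYP-D3(BJ)/def2-TZVP, 21.6 kcal/mol at M06-2X/6-31G(d) and 22.7 kcal/mol at ωB97M-V/def2-TZVP.

Each of these can also be read against the level that supplied the geometries. Taking them one at a time, with B3LYP-D3(BJ)/def2-SVP as the reference, B3LYP/6-31G(d)//B3LYP-D3(BJ)/def2-SVP moves the barrier, counted from the complex of the two partners, by no more than 0.2 kcal/mol, in electronic energy in the gas phase: the two values count as about the same.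

Next, with B3LYP-D3(BJ)/def2-SVP as the reference, B3LYP-D3(BJ)/def2-TZVP//B3LYP-D3(BJ)/def2-SVP gives a barrier, counted from the complex of the two partners, that is 1.2 kcal/mol higher, in electronic energy in the gas phase.

Then, with B3LYP-D3(BJ)/def2-SVP as the reference, M06-2X/6-31G(d)//B3LYP-D3(BJ)/def2-SVP moves the barrier, counted from the complex of the two partners, by no more than 0.9 kcal/mol, in electronic energy in the gas phase: the two values count as about the same.

Final question: where the step leads.

The path ends with a -30.6 kcal/mol reaction energy in electronic energy between the minima at the two ends of the path at B3LYP-D3(BJ)/def2-SVP in the gas phase.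

The calculation also gives a -37.7 kcal/mol reaction energy in electronic energy between the minima at the two ends of the path at ωB97M-V/def2-TZVP//B3LYP-D3(BJ)/def2-SVP in the gas phase.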